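The sulfoxide `O=[N+]([O-])c1cccc([S@@:2]([CH2:5][CH:3]=[CH2:7])=[O:1])c1` carries three groups on its sulfur S2: the doubly bonded oxygen O1, a phenyl ring with a nitro group meta to the sulfur, and an allyl group attached through its methylene carbon C5. C5 is joined to C3, which bears one hydrogen and is double-bonded to the terminal methylene carbon C7. C3, C5 and C7 carry no substituent other than hydrogen and the bonds of the chain itself. S2 is drawn with a defined configuration. The nitro group stands on the ring, away from the five reacting atoms S2, O1, C7, C3 and C5, and these five atoms form a ring at the transition state. In the reaction, C7-O1 forms, joining the terminal alkene carbon to the sulfoxide oxygen, and C5-S2 breaks, releasing the other end of the allyl group from sulfur. C3-C5 rises to a double bond, C7-C3 drops to a single bond, and S2-O1 drops to a single bond. In the product, the sulfenate ester `O=[N+]([O-])c1cccc([S:2][O:1][CH2:7][CH:3]=[CH2:5])c1`, S2 bears the aryl ring and O1, C7 bears O1, and C5 is the new terminal alkene carbon.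

We have computed 32 reactions of this reaction's class ourselves and counted them into a card (the numbers of one class's reactions, counted together); as drawn, each of them is a [2,3]-sigmatropic rearrangement of an allylic sulfoxide or selenoxide (the Mislow-Evans type); all of them start from an allyl methyl sulfoxide with a group on the middle carbon or an (E) group on the far end carbon of the allyl part, or a sulfoxide with an unsubstituted allyl group and a carbon group other than methyl on sulfur; they have 11 to 15 non-hydrogen atoms in all. At ωB97M-V/def2-TZVP//B3LYP-D3(BJ)/def2-SVP in the gas phase, all energies are electronic; a barrier counts from the minimum at the reactant end of the path. On the card the middle eight tenths of the barriers run from 23.0 kcal/mol to 26.3 kcal/mol, around a median of 24.4 kcal/mol. With each member left out in turn, the median of the others misses its barrier by 1.3 kcal/mol on the mean and comes within two kcal/mol for 81% of them. The other members' median gives this reaction 24.5 kcal/mol. The barrier that the calculation finds for this reaction is 23.5 kcal/mol. Held against the range that eight in ten of the card's barriers fill, this barrier lies inside it. The estimate missed by 1.0 kcal/mol, too high; that is smaller than the card's mean error of 1.3 kcal/mol. At the saddle point, C7-O1 spans 2.03 Å to 2.13 Å over the card's middle eight tenths, is estimated at 2.06 Å and calculated at 2.13 Å; C5-S2 spans 2.44 Å to 2.61 Å over the card's middle eight tenths, is estimated at 2.48 Å and calculated at 2.48 Å.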